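`C/[N+:8]([CH2-:7])=[CH:5]/C#N.[CH:9]#[CH:4]`

Take the left-hand partner first, and tell me what you see around its reacting atoms. A methyl group sits on N8, and N8 bears the positive formal charge. Next to N8 stands C7, a methylene end with two hydrogens and the negative formal charge. On the other side stands C5, joined to N8 by a double bond and carrying one hydrogen and the cyano group. So the two ends of this three-atom chain differ: C7 has hydrogens alone, and C5 has the cyano group. And the other partner? It has no substituent at all: C4 and C9 are joined by a triple bond, and each carries one hydrogen. Here is the reaction as drawn, with labels on the reacting atoms: `C/[N+:8]([CH2-:7])=[CH:5]/C#N.[CH:9]#[CH:4]>>C[N:8]1[CH2:7][CH:4]=[CH:9][C@H:5]1C#N`.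

What has to happen to get from left to right? Read the product and you have it. C5 is now joined to C9, and C7 is joined to C4. So C5-C9 forms and C7-C4 forms, two new bonds in the same step, and a ring closes. Count its atoms with me: N8, C7, C4, C9 and C5, a ring of five. C9-C4 drops to a double bond, and that double bond stays in the ring, between C7 and C5. What becomes of the formal charges? The product is drawn with none, and N8 has three single bonds. The methyl group stays on N8 and the cyano group stays on C5. C5 now has four different neighbours: hydrogen, the cyano group, N8 and C9.

Between these structures lies one saddle point, so how high does it stand?

Each number in a solvent rests on single points at the gas-phase geometries, in electronic energy at B3LYP-D3(BJ)/def2-SVP, and is set against the gas phase; the barrier is counted from the complex of the two partners; up to 0.5 kcal/mol counts as about the same. For this step the calculation gives a barrier of 5.4 kcal/mol in the gas phase. In the conductor-like model acetonitrile raises the barrier by 1.5 kcal/mol and toluene raises it by 0.8 kcal/mol. In SMD acetonitrile raises the barrier by 1.3 kcal/mol and toluene raises it by 0.6 kcal/mol. For each solvent the two continuum models, the conductor-like one and SMD, give barriers within 0.5 kcal/mol of each other. The charges are IAO charges. The labelled atoms, as drawn, are N8, C7 and C5 of the three-atom chain and C4 and C9 of the triple bond; at them C5-C9 and C7-C4 form and C9-C4 drops to a double bond. At the transition state the labelled atoms bear 0.14 e less charge, signs aside, than at the reactant end of the path. Take 100 steps computed alike whose labelled atoms bear over 0.10 e less charge, signs aside, at the transition state: acetonitrile in the conductor-like model lowers the barrier in 31 of them, leaves it about the same in 35 and raises it in 34; this step is among the 34 with the higher barrier; in SMD acetonitrile raises this step's barrier.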